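Which bonds between the named atoms have to be made and broken in `N#C/[CH:9]=[CH:10]/Cl.FC(F)(F)[C:1](=[O:5])[O:7][OH:2]>>N#C[C@@H:9]1[C@@H:10](Cl)[O:2]1.FC(F)(F)[C:1]([OH:5])=[O:7]`? The step drawn here, read from left to right, is an epoxidation of an alkene by a peracid (the Prilezhaev reaction).

Three bonds form: C9-O2, C10-O2 and H2-O5. Two bonds break: O2-H2 and O2-O7. Two further bonds keep their atoms and change their order, and a third one does as well; these come up below.

What does the alkene bring to the reacting atoms? The alkene is `N#C/[CH:9]=[CH:10]/Cl`. Its double bond joins C9 and C10. C9 bears the cyano group and one hydrogen. C10 bears a chlorine atom and one hydrogen. Each of the two alkene carbons therefore has one substituent besides its hydrogen, and the substituents differ.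

What does the peracid bring? The peracid is `[O:5]=[C:1]([O:7][OH:2])C(F)(F)F`. C1 bears the trifluoromethyl group, a double bond to O5 and a single bond to O7. O7 is joined to O2 by the peroxide link, and O2 is the outer oxygen, bound to H2.

Where does O2 go? It leaves O7 and ends up bound to both C9 and C10, and it has given up H2. The product of this change is the epoxide `N#C[C@H:9]1[O:2][C@@H:10]1Cl`, which holds a three-membered ring of two carbons and one oxygen. In the epoxide, C9-C10 has dropped to a single bond. The cyano group stays on C9 and the chlorine atom stays on C10, and each of these carbons keeps its hydrogen.

Where does H2 go? It stays within the peracid's own atoms and lands on O5, the oxygen drawn with the double bond to C1. C1-O5 drops to a single bond, and O7-C1 rises to a double bond. The two oxygens on C1 thus trade roles: O5 becomes the hydroxyl oxygen and O7 the carbonyl oxygen of the carboxylic acid `[O:7]=[C:1]([OH:5])C(F)(F)F`, and the trifluoromethyl group stays on C1.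

How far along its path does the saddle point of this step lie, and where does that stand among steps of its class?

How far a bond has come means the share that it has made of its change in Wiberg bond order between the path's two ends; energies are electronic, at B3LYP-D3(BJ)/def2-SVP, in the gas phase, counted from the complex of the two partners. The step has a barrier of 24.5 kcal/mol and a reaction energy of -51.5 kcal/mol. At the saddle point C9-O2 measures 2.08 Å (bond order 0.31), C10-O2 measures 1.95 Å (bond order 0.36), H2-O5 measures 1.61 Å (bond order 0.16), O2-H2 measures 1.02 Å (bond order 0.70) and O2-O7 measures 1.87 Å (bond order 0.48). At the saddle point the several forming and breaking bonds have come 30% of their way on the mean; its class, 120 steps computed alike, has a median of 28%, with eight of ten from 23% to 32%: this step lies inside that span. These steps split at their median reaction energy, -52.6 kcal/mol: the more downhill half has its saddle points at a median of 27%, the other half at 29%: in this class the bonds have come less far at the saddle points of the more downhill steps; this step is of the less downhill half. Taken class by class, 87 classes computed alike: the classes' saddle points lie at a median of 27% in the third with the most downhill median reaction energies (-107.9 kcal/mol to -31.5 kcal/mol), 39% in the middle third, 51% in the third at the uphill end (-9.5 kcal/mol to +39.7 kcal/mol); this step's class, at -52.6 kcal/mol, belongs to the first third; for related steps textbooks know this direction, the more downhill the earlier the saddle point, as the Hammond postulate. A next step of this step's class has 5 points to allow for around the class's median: eight of ten or more of its steps keep within that; less far the more downhill that next step is.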